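Student: In `O[C@H]1C[C@H:4]2[O:5][C@@H:8]12>>O[C@H]1C[C-:4]=[O+:5][CH2:8]1`, where along the path does the transition state lie, and how high is the barrier?

Let us begin with what the drawing shows. The reactant `O[C@H]1C[C@H:4]2[O:5][C@@H:8]12` has two fused rings. One is a four-membered carbon ring that carries a hydroxyl group on the carbon next to C8. The other is a three-membered ring made of C4, O5 and C8. The two rings share the bond between C4 and C8. C4 carries the hydrogen H4 and is joined on its other side to a methylene group. C8 has a hydrogen of its own and is joined to the carbon with the hydroxyl group.

Now compare this with the product `O[C@H]1C[C-:4]=[O+:5][CH2:8]1`. C4-C8 breaks, so the two small rings merge into one five-membered ring that contains O5. C4-H4 breaks and C8-H4 forms, so C8 becomes a methylene group. C4 is left with two neighbours, the methylene carbon and O5, and it is drawn with a negative formal charge next to a positive one on O5. C4-O5 rises to a double bond in the drawing. The three reacting atoms C4, H4 and C8 form a ring of three atoms at the transition state.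

What would someone say who saw only these structures? The forecaster reasoned that the shared bond between the rings is weak and should give way before the hydrogen starts to move. It reasoned that the hydrogen could migrate only once C8 had become short of electrons and suitably oriented. The path should therefore run in two stages through one transition state, with the carbon-carbon stretch expected ahead of the hydrogen transfer. The forecaster thought that the product, a carbon with a lone pair beside oxygen, would lie above the reactant in energy, so that the transition state should look like the product and come late. From a weak bond set against a costly product the forecaster expected a barrier that would be high but not extreme.

Now we walk along the computed path. Two conventions are needed for that: the level is B3LYP-D3(BJ)/def2-SVP in the gas phase and the energies are given in electronic energy, unless something else is named; a barrier is counted from the minimum at the reactant end of the path, and bond orders are Wiberg bond orders in the IAO basis.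

Look at the three-atom ring near the start of the stretch, and note where H4 sits between its two carbons: at 3% of the stretch of the path in which the bonds change the electronic energy at B3LYP-D3(BJ)/def2-SVP in the gas phase is 30.5 kcal/mol above the minimum at the reactant end of the path, with C8-H4 at 1.99 Å (bond order 0.01), C4-H4 at 1.11 Å (0.91), C4-C8 at 1.70 Å (0.86).

Where is the top? In the calculation the transition state lies at 53% of the stretch of the path in which the bonds change. The summit itself stands as a 63.7 kcal/mol barrier in electronic energy above the minimum at the reactant end of the path at B3LYP-D3(BJ)/def2-SVP in the gas phase, and beside it a single-point energy on the same geometry yields a 61.0 kcal/mol barrier in electronic energy above the minimum at the reactant end of the path at ωB97M-V/def2-TZVP//B3LYP-D3(BJ)/def2-SVP in the gas phase. On the height, the blind forecast of 42.0 kcal/mol for the barrier in electronic energy above the minimum at the reactant end of the path at B3LYP-D3(BJ)/def2-SVP in the gas phase was 21.7 kcal/mol too low. Regarding the place of the summit, the blind forecast that the transition state would be late does not hold: judged by how far the bond changes have come, the transition state is central.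

Beyond the top, look at the same three distances again, and at what is left between C4 and its two former partners: at 75% of the stretch of the path in which the bonds change the electronic energy at B3LYP-D3(BJ)/def2-SVP in the gas phase is 59.5 kcal/mol above the minimum at the reactant end of the path, with C8-H4 at 1.15 Å (bond order 0.78), C4-H4 at 1.77 Å (0.11), C4-C8 at 1.88 Å (0.26).

Do the bonds change one by one? The blind forecast that the path would run in two stages does not hold: the path has a single stage. As to the sequence, the forecast that C4-C8 would change before C4-H4 along the path gets no firm call: the numbers above point both ways, with C4-C8 ahead near the start of the stretch and C4-H4 ahead beyond the top.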